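The bond to be made in `CO/[C:6](=[N:8]\C)[N-:4][N+:3]#[C:5]c1ccc(C#N)cc1>>CO[c:6]1[n:8](C)[c:5](-c2ccc(C#N)cc2)[n:3][n:4]1` is C5-N8, and no bond has to be broken. The step drawn here, read from left to right, is a ring closure of an N-imidoyl nitrile imine to a 4H-1,2,4-triazole. The reactant is an open chain of five atoms: C5 is joined to N3 by a triple bond, N3 to N4 by a single bond, N4 to C6 by a single bond, and C6 to N8 by a double bond. N3 carries the formal positive charge and N4 the formal negative charge. C5, N3 and N4 make up the nitrile imine unit, while C6 and N8 make up the imidoyl unit, with N8 as its imine nitrogen. C5 bears a phenyl ring with a cyano group para to C5. C6 bears a methoxy group through its oxygen, and N8 bears a methyl group. C5-N8 forms between the two ends of the chain. The product is a neutral triazole, a five-membered ring of three nitrogens and two carbons. As drawn in the product, N4-C6 rises to a double bond and C6-N8 drops to a single bond. C5-N3, a triple bond in the reactant, is a double bond in the product. N8 is bonded to C5, C6 and its methyl group, and N3 and N4 carry no formal charge. Every structure stays as optimised in the gas phase; a solvent model changes the energy alone; barriers are heights above the reactant at its lowest located minimum; all barriers rest on electronic energies from B3LYP-D3(BJ)/def2-SVP. This step has a barrier of 5.4 kcal/mol in the gas phase and one of 6.1 kcal/mol in a conductor-like polarizable continuum model of toluene; that makes a shift of +0.7 kcal/mol. Among the steps counted for the class, 44 in all, the same change of medium shifts the barrier by +0.5 kcal/mol in the median, and by +0.2 kcal/mol to +0.8 kcal/mol in eight of ten; this step, itself counted, lies within that span. Where a further step of this class comes in, its barrier in the gas phase plus 0.5 kcal/mol stands for the one in the conductor-like model of toluene; the margin on that is 0.3 kcal/mol, the farthest that the span runs from its median; the margin is as wide as the shift scatters in the class and says nothing of a model's accuracy; more than half of the median shift is margin here (0.3 kcal/mol of 0.5 kcal/mol): the direction carries to a further step, the size much less so. Taking this step as the case, 5.4 kcal/mol plus 0.5 kcal/mol is 5.9 kcal/mol; in the conductor-like model of toluene the calculation finds 6.1 kcal/mol; the two lie 0.2 kcal/mol apart, inside the margin; with nothing added the gap would be 0.7 kcal/mol.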